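`C[CH:2](C)[C:5](=O)[CH2:6][CH:9]=O`

Start with the bonds. C2-C9 forms. C2-C5 breaks. C6-C9 breaks. That is the whole ledger of made and broken bonds, and I commit to it.

Now the molecule. I write it with labels: `C[CH:2](C)[C:5](=O)[CH2:6][CH:9]=O`. C2 is the carbon that carries the two methyl groups. It is bonded to the ketone carbon C5. C5 is bonded to the methylene carbon C6. C6 is bonded to the aldehyde carbon C9. So the chain runs C2, C5, C6, C9.

What happens to the formyl group? It leaves C6 and arrives at C2. The carbon with the two methyl groups lets go of C5 and picks up C9. That gives `CC(C)C=O`.

What is left over? C5 and C6, still joined, with the oxygen still on C5. C6-C5 rises to a double bond. That fragment is `C=C=O`.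

I check the atoms that take part. C2, C5, C6, C9. At the saddle point the reacting atoms form a ring of four atoms. Good. The step is clear.

Now the questions. How high is the barrier for this exchange? How does the number differ from one level of theory to another? I leave both open until the numbers come.

I need a convention before any energy. Here it is: barriers are counted from the minimum at the reactant end of the path; unless something else is named they are given in electronic energy, in the gas phase, at B3LYP-D3(BJ)/def2-SVP. The saddle point and the minima on both sides were optimised at B3LYP-D3(BJ)/def2-SVP. All other levels are single points on those structures.

I take the geometry's own level as my reference. For the climb out of the reactant minimum, the calculation finds a barrier in electronic energy above the minimum at the reactant end of the path at B3LYP-D3(BJ)/def2-SVP in the gas phase that comes to 83.8 kcal/mol. For the energy change of the step I note a reaction energy in electronic energy between the minima at the two ends of the path at B3LYP-D3(BJ)/def2-SVP in the gas phase that comes to 19.9 kcal/mol.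

Next, the same name with the dispersion term left off. Here I get a barrier in electronic energy above the minimum at the reactant end of the path at B3LYP/def2-SVP//B3LYP-D3(BJ)/def2-SVP in the gas phase that comes to 84.1 kcal/mol. As for the shift, going from B3LYP-D3(BJ)/def2-SVP to B3LYP/def2-SVP//B3LYP-D3(BJ)/def2-SVP, in electronic energy in the gas phase, moves the barrier, counted from the minimum at the reactant end of the path, by 0.3 kcal/mol, which counts as about the same. The end points give a reaction energy in electronic energy between the minima at the two ends of the path at B3LYP/def2-SVP//B3LYP-D3(BJ)/def2-SVP in the gas phase that comes to 17.8 kcal/mol.

On to the third level in my list. The single points yield a barrier in electronic energy above the minimum at the reactant end of the path at M06-2X/def2-TZVP//B3LYP-D3(BJ)/def2-SVP in the gas phase that comes to 85.4 kcal/mol. Against my reference, going from B3LYP-D3(BJ)/def2-SVP to M06-2X/def2-TZVP//B3LYP-D3(BJ)/def2-SVP, in electronic energy in the gas phase, raises the barrier, counted from the minimum at the reactant end of the path, by 1.6 kcal/mol. Between the two ends I record a reaction energy in electronic energy between the minima at the two ends of the path at M06-2X/def2-TZVP//B3LYP-D3(BJ)/def2-SVP in the gas phase that comes to 18.7 kcal/mol.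

One level remains. Its result is a barrier in electronic energy above the minimum at the reactant end of the path at ωB97M-V/def2-TZVP//B3LYP-D3(BJ)/def2-SVP in the gas phase that comes to 86.4 kcal/mol. Its energy change for the step is a reaction energy in electronic energy between the minima at the two ends of the path at ωB97M-V/def2-TZVP//B3LYP-D3(BJ)/def2-SVP in the gas phase that comes to 19.2 kcal/mol. And the shift: going from B3LYP-D3(BJ)/def2-SVP to ωB97M-V/def2-TZVP//B3LYP-D3(BJ)/def2-SVP, in electronic energy in the gas phase, raises the barrier, counted from the minimum at the reactant end of the path, by 2.6 kcal/mol.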